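What happens in this step, `FC(F)c1cc[c:4]([O:6]/[CH:5]=[N:9]/c2ccccc2)cc1>>FC(F)c1cc[c:4]([N:9](c2ccccc2)[CH:5]=[O:6])cc1`, and what do I allow for on its barrier?

C4-N9 has to form and C4-O6 has to break. As drawn, from left to right, this step is a Chapman rearrangement. Start with the reactant. It holds two benzene rings. One of them carries a difluoromethyl group, and C4 is the ring carbon para to that group. C4 bears O6, so this ring is tied to the rest of the molecule through an oxygen. O6 is joined by a single bond to C5, a carbon that bears one hydrogen. C5 is joined by a double bond to N9, and N9 carries the second benzene ring, an unsubstituted phenyl group. The reacting atoms therefore make a chain of four, C4, O6, C5 and N9, and the two ends of that chain, C4 and N9, are unbonded in the reactant.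

C4 is the carbon that changes partner: it gives up O6 and takes N9, and its ring stays intact, with the difluoromethyl group untouched. O6-C5 rises to a double bond and C5-N9 drops to a single bond. The hydrogen on C5 stays in place, and so does the phenyl group on N9. The product is a formamide: N9 now has three single bonds, to C4, to C5 and to the phenyl ring, and C5 bears the hydrogen and a carbonyl oxygen, O6. Every atom of the reactant is still present, so the two molecules are isomers, and the step has one molecule on each side.

On geometries from B3LYP-D3(BJ)/def2-SVP throughout: electronic energies in the gas phase, with barriers from the reactant at its lowest located minimum. 46.3 kcal/mol at M06-2X/def2-TZVP, 42.8 kcal/mol at ωB97M-V/def2-TZVP: this step's barrier moves by -3.5 kcal/mol between the two. That move has a median of -3.1 kcal/mol in its class (117 steps computed alike) and runs from -3.9 kcal/mol to -2.7 kcal/mol in eight of ten: this step lies inside that span. What to allow for on a next step of this class computed alike: 0.8 kcal/mol around the barrier at M06-2X/def2-TZVP with the class's median added, as in eight of ten or more of these steps. For this step too the sum came within the allowance: 43.2 kcal/mol, 0.4 kcal/mol from its barrier at ωB97M-V/def2-TZVP; with nothing added the two barriers lie 3.5 kcal/mol apart; this step is one of the 117 steps counted.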